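`[H]/N=[CH:8]\[CH2:2][C:7](O)=[C:6](C)C`

To make C6-C8 and break C2-C8, start from the drawing: `[H]/N=[CH:8]\[CH2:2][C:7](O)=[C:6](C)C>>[H]/N=[CH:8]\[C:6](C)(C)[C:7](O)=[CH2:2]`. The steps classed with this one are steps that start from one molecule, taken from two public data sets and computed anew; they share one pattern of bonds with it: a carbon-carbon bond forms, a carbon-carbon bond breaks, a carbon-carbon single bond becomes a double bond and a carbon-carbon double bond becomes a single bond. The class takes in which changing bonds share an atom and leaves out all else in a structure; in size the members go up to 10 non-hydrogen atoms. The reactant is an open chain that holds two functions, an imine and an enol, with a single methylene carbon between them. The imine carbon C8 carries one hydrogen, a double bond to a nitrogen that bears its own hydrogen, and a single bond to C2. C2 is that methylene carbon, joined on its other side to the enol carbon C7. C7 bears a hydroxyl group and has a double bond to C6, and C6 carries two methyl groups. The imine unit around C8 moves from C2 to C6, from one end of the three-carbon stretch to the other. In the same step C2-C7 rises to a double bond and C7-C6 drops to a single bond. At the saddle point C2, C7, C6 and C8 form a ring of four atoms. The product is a new enol: C2 ends as a terminal methylene, and C6 is a quaternary carbon holding its two methyl groups, C7 and C8. In this class one molecule passes through the saddle point; level, geometries and harmonic frequencies: B3LYP-D3(BJ)/def2-SVP, gas phase; both barriers count from the minimum at the reactant end of the path. Vibrations keep half a quantum each even at absolute zero: the zero-point energy; its change on the way to the saddle point goes into the barrier. For this step the calculation gives 68.2 kcal/mol in electronic energy and 65.8 kcal/mol with zero-point energy: its correction is -2.4 kcal/mol. 812 steps of the class are counted: their median correction is -2.6 kcal/mol, and four of five run from -3.5 kcal/mol to -1.4 kcal/mol; this step's correction lies inside that range. On a further step of the class take 2.6 kcal/mol off the electronic barrier and keep a margin of 1.2 kcal/mol: that held in at least four of five counted steps. What the median correction gives here, 65.6 kcal/mol, misses the computed 65.8 kcal/mol by 0.2 kcal/mol: inside the margin.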